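Study notes on one step. What the forecaster could see: the two structures, the bonds that change, the level, the medium and what was asked. What it could not see: any number of the calculation.

Partner A is `C[C:6](=[C:9]=O)C(C)C`, which bears C6 and C9, and partner B is `[O:4]=[CH:7]C(F)(F)F`, which bears O4 and C7. C6 carries a methyl and an isopropyl group and has a double bond to C9, which has a double bond to its own oxygen. C7 carries the trifluoromethyl group and one hydrogen and has a double bond to O4. Two bonds form, C6-C7 and C9-O4, while C6-C9 drops to a single bond and C7-O4 drops to a single bond. The product as drawn holds a four-membered ring.

The forecaster reasoned that the two alkyl groups would push electron density onto C6. It reasoned that the trifluoromethyl group would make C7 a strong electrophile, and it expected the same group to weaken O4 as a donor. From that pairing C6-C7 should run at the distance of a partially formed carbon-carbon bond, and C9-O4 should stay clearly longer. The forecaster expected the polarity match between the partners to cheapen the carbon-carbon bond, and it expected the in-plane π* orbital of partner A to let the oxygen approach C9 at low cost. The isopropyl and trifluoromethyl groups should push the barrier up somewhat, and the forecaster judged its height from the complex on that balance. The forecaster pictured one bond well along and the other at its start, and it concluded that the transition state would be central.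

Now the calculation. The optimised saddle point has a single imaginary frequency of 547i cm-1, and along the path the bonds change in one stage. First the carbon-carbon contact: the structure has C6-C7 measuring 1.94 Å at the transition state; the forecast of 2.08 Å for C6-C7 was 0.14 Å too long, which counts as a hit. The forecast of 2.35 Å for C9-O4 was 0.13 Å too long, which counts as a hit, with the computed structure at C9-O4 measuring 2.22 Å. For scale, the ring ends up with C6-C7 measuring 1.56 Å at the product end of the path and C9-O4 measuring 1.38 Å.

How far have the bonds come? Here charges are IAO charges and bond orders are Wiberg bond orders in the IAO basis, at B3LYP-D3(BJ)/def2-SVP. The saddle point carries C6-C7 with a bond order of 0.50 at the transition state and C9-O4 with a bond order of 0.21, beside C6-C9 with a bond order of 1.25 and C7-O4 with a bond order of 1.39. In terms of progress, C6-C7 stands at 51% of its change in bond order, and C9-O4 stands at 20% of its change in bond order. The two forming bonds have made 35% of their change in bond order on average; the blind forecast that the transition state would be central does not hold: the saddle point is early.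

Next, the electrons. On the oxygen the calculation pairs O4 with a charge of -0.33 e at the reactant end of the path with O4 with a charge of -0.56 e at the transition state. On the other new bond's nucleus it pairs C6 with a charge of -0.19 e at the reactant end of the path with C6 with a charge of -0.09 e at the transition state. For the frontier orbitals, the gap from the HOMO of partner B to the LUMO of partner A at B3LYP-D3(BJ)/def2-SVP, 7.5 eV, is larger than the gap from the HOMO of partner A to the LUMO of partner B at B3LYP-D3(BJ)/def2-SVP, 3.7 eV.

On to energies. Barriers are counted from the complex of the two partners; unless something else is named they are given in electronic energy, in the gas phase, at ωB97X-D/def2-TZVP//B3LYP-D3(BJ)/def2-SVP. The cost of reshaping the two molecules comes first: the electronic distortion energy of partner A at B3LYP-D3(BJ)/def2-SVP in the gas phase, 15.9 kcal/mol, and that of partner B, 15.7 kcal/mol, are about the same. Against that stands an electronic interaction energy of -15.3 kcal/mol between the two distorted partners at the transition state at B3LYP-D3(BJ)/def2-SVP in the gas phase. Starting from the separated molecules, the calculation arrives at a barrier of 16.3 kcal/mol in electronic energy above the separated molecules at B3LYP-D3(BJ)/def2-SVP in the gas phase. Counted from the complex of the two partners, the climb is a barrier of 25.0 kcal/mol in electronic energy above the complex of the two partners at B3LYP-D3(BJ)/def2-SVP in the gas phase. Keep basis-set superposition in mind: with a double-zeta basis, partners that sit close use each other's basis functions, so the complex and the saddle point both come out a few kcal/mol too low relative to the separated molecules. A word on media: going from the gas phase to the SMD (solvation model based on density) continuum model of acetonitrile at B3LYP-D3(BJ)/def2-SVP, in electronic energy, lowers the barrier, counted from the separated molecules, by 1.5 kcal/mol. With the other solvent, going from the gas phase to the SMD (solvation model based on density) continuum model of toluene at B3LYP-D3(BJ)/def2-SVP, in electronic energy, moves the barrier, counted from the separated molecules, by 0.2 kcal/mol, which counts as about the same. Across the whole step there is a -34.6 kcal/mol reaction energy in electronic energy between the minima at the two ends of the path at ωB97X-D/def2-TZVP//B3LYP-D3(BJ)/def2-SVP in the gas phase.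

Back to the climb from the complex, on the largest basis here: the structures carry a barrier of 25.6 kcal/mol in electronic energy above the complex of the two partners at ωB97X-D/def2-TZVP//B3LYP-D3(BJ)/def2-SVP in the gas phase; the blind forecast of 20.0 kcal/mol for the barrier in electronic energy above the complex of the two partners at ωB97X-D/def2-TZVP//B3LYP-D3(BJ)/def2-SVP in the gas phase was 5.6 kcal/mol too low.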